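I start with what the forecaster could see. It had the two drawn structures, the list of bonds that change, the level and the medium. It had no energy, no length, no bond order.

The reactant is `[H]/[O+]=[CH:5]\[N:8](C(C)(C)C)[O-:7]`. N8 carries a tert-butyl group and the negatively charged O7. N8 is also bonded to C5. C5 is drawn with a double bond to a protonated, positively charged oxygen. The product is `CC(C)(C)[N:8]1[O:7][CH:5]1O`. There C5, N8 and O7 make a three-membered ring, and the former carbonyl oxygen is a hydroxyl group on C5. As drawn, nothing breaks. C5-O7 forms. That is the step.

Now the forecaster's line of thought. The forecaster reasoned that the anionic oxygen and the cationic carbon sit on the same nitrogen and are already close. It expected that cancelling opposite charges over so short a gap would cost little energy. The forecaster thought the protonated carbonyl carbon should take the attack readily. Against this it expected a price for closing a small ring and for giving up the conjugation of the amide-like unit. The forecaster judged that the tert-butyl group would leave the approach open, since O7 only has to swing toward C5. The forecaster concluded that the barrier should be low. It also reasoned that a charge-cancelling closure should reach its saddle point early, with the new bond still long and the carbon still close to planar.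

I move to the calculation, geometry first. The optimised saddle point has C5-O7 at 1.93 Å at the transition state. On that distance, the forecast of 1.95 Å for C5-O7 came out 0.02 Å too long, which counts as a hit. For scale, the ring bond ends with C5-O7 at 1.39 Å at the product end of the path.

How far has the bonding come? One convention before I go on: bond orders are Wiberg bond orders in the IAO basis and charges are IAO charges, at B3LYP-D3(BJ)/def2-SVP. The saddle point shows a C5-O7 bond order of 0.47 at the transition state and a C5-N8 bond order of 1.24. In terms of progress, C5-O7 stands at 34% of its change in bond order. I also note that along the path the bonds change in one stage. The blind forecast that the transition state would be early holds: the saddle point is early.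

The charges come next, atom by atom. O7 goes from a charge of -0.57 e on O7 at the reactant end of the path to a charge of -0.53 e on O7 at the transition state. C5 goes from a charge of 0.14 e on C5 at the reactant end of the path to a charge of 0.31 e on C5 at the transition state.

Now I need energies. The convention: barriers are counted from the minimum at the reactant end of the path; unless something else is named they are given in electronic energy, in the gas phase, at ωB97M-V/def2-TZVP//B3LYP-D3(BJ)/def2-SVP. The two ends of the path are separated by a reaction energy in electronic energy between the minima at the two ends of the path at ωB97M-V/def2-TZVP//B3LYP-D3(BJ)/def2-SVP in the gas phase that comes to 15.6 kcal/mol. For the climb to the saddle point the calculation finds a barrier in electronic energy above the minimum at the reactant end of the path at ωB97M-V/def2-TZVP//B3LYP-D3(BJ)/def2-SVP in the gas phase that comes to 54.2 kcal/mol. Against that number, the blind forecast of 8.0 kcal/mol for the barrier in electronic energy above the minimum at the reactant end of the path at ωB97M-V/def2-TZVP//B3LYP-D3(BJ)/def2-SVP in the gas phase came out 46.2 kcal/mol too low.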